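`CC(C)(C)[C@@H:5]1[CH:9]=[CH:7][CH2:1][S@:4](=O)[O:3]1>>CC(C)(C)/[CH:5]=[CH:9]\[CH:7]=[CH2:1].O=[S:4]=[O:3]`

`O=[N+]([O-])c1cccc([C@H:5]2[CH:9]=[CH:7][CH2:1][S@@:4](=O)[O:3]2)c1>>O=[N+]([O-])c1cccc(/[CH:5]=[CH:9]\[CH:7]=[CH2:1])c1.O=[S:4]=[O:3]`

Taken from left to right as drawn, the one reaction is a retro-hetero-Diels-Alder loss of sulfur dioxide from a sultine to a diene and so is the other.

Both members start from the same ring of six atoms, C5, C9, C7, C1, S4 and O3, in which C9 and C7 are joined by a double bond and S4 carries an exocyclic oxygen atom. Each left-hand side is a single molecule, the sultine. Each right-hand side is two molecules: a diene with the chain C5, C9, C7, C1, and sulfur dioxide, which holds S4, O3 and the exocyclic oxygen atom. In both members, C1-S4 breaks and C5-O3 breaks, and no ring of these atoms remains on the right-hand side. C1-C7 rises to a double bond, C5-C9 rises to a double bond, O3-S4 rises to a double bond, and C7-C9 drops to a single bond. The two members differ in the group on C5. In the tert-butyl member, C5 carries a tert-butyl group, bonded through its quaternary carbon. In the 3-nitrophenyl member, C5 carries a benzene ring bonded through one ring carbon, with a nitro group meta to that carbon. On each side the group sits directly on C5, an atom whose bonds change: on the left-hand side C5 is the ring carbon bonded to O3 and C9, and on the right-hand side it is the end of the diene, doubly bonded to C9. The nitro group stands further off, on the benzene ring.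

A difference of 1.0 kcal/mol or less is too close to call; above that, the lower reaction energy is the more negative or less positive one; structures are not part of the comparison: reactants and products are those optimised at B3LYP-D3(BJ)/def2-SVP for both levels; one definition serves both members: right-hand side less left-hand side, taken between the separate, relaxed molecules of the two sides; what is compared throughout is the electronic reaction energy in the gas phase.

At B3LYP-D3(BJ)/def2-SVP the tert-butyl member shows a reaction energy of 17.6 kcal/mol, the 3-nitrophenyl member one of 12.2 kcal/mol: the 3-nitrophenyl member is lower in reaction energy by 5.4 kcal/mol.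

For the reaction energy at B3LYP-D3(BJ)/def2-TZVP the calculation returns 5.9 kcal/mol for the tert-butyl member and 1.1 kcal/mol for the 3-nitrophenyl member: the 3-nitrophenyl member is lower in reaction energy by 4.8 kcal/mol.

The 3-nitrophenyl member's reaction energy less the tert-butyl member's equals the energy of an exchange on paper, in which the 3-nitrophenyl member's reaction runs forwards and the tert-butyl member's backwards.

The shifts from B3LYP-D3(BJ)/def2-SVP to B3LYP-D3(BJ)/def2-TZVP are -11.7 kcal/mol (the tert-butyl member) and -11.1 kcal/mol (the 3-nitrophenyl member); the difference was -5.4 kcal/mol and becomes -4.8 kcal/mol: a change of 0.6 kcal/mol.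

The count for this class covers 240 pairs built from 221 reactions: a pair's difference changes by a median of 0.2 kcal/mol, against 10.9 kcal/mol for a reaction energy alone, both as sizes; in eight pairs out of ten the change is 0.6 kcal/mol or less; a lower member can be named at B3LYP-D3(BJ)/def2-SVP in 132 pairs: at B3LYP-D3(BJ)/def2-TZVP the same member is lower in 117, the other in none, and the call is too close in 15; this pair is part of that count.

If the pair is a new one of this class, no correction is applied: the difference at B3LYP-D3(BJ)/def2-SVP is taken over at B3LYP-D3(BJ)/def2-TZVP, and eight times out of ten that misses by 0.6 kcal/mol or less; of the 132 ranked pairs the ranking survives in 117; the 0.2 kcal/mol of a difference compares with 10.9 kcal/mol for a reaction energy on its own: at least double; whether either level is right in itself, these counts do not say.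

The rule, applied to this pair, misses by 0.6 kcal/mol, within the 0.6 kcal/mol allowed; the ranking is the same both times: the 3-nitrophenyl member lies lower at B3LYP-D3(BJ)/def2-SVP and at B3LYP-D3(BJ)/def2-TZVP.

How often such an estimate holds was counted on some computed cases of the class; for further cases it may hold less often.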